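What barrier, what lengths of the forming bonds and what look of the transition state belong to the step `C[C:1](C)=[N+:3]=[N-:7].C1COC(C[C:9]#[CH:6])O1>>C[C:1]1(C)[N:3]=[N:7][CH:6]=[C:9]1CC1OCCO1`?

The forecaster reasoned at first sight that the two methyl groups on C1 would make that carbon the nucleophilic end and N7 the electrophilic end. The step drawn here, read from left to right, is a 1,3-dipolar cycloaddition of a diazo compound to an alkyne. Partner A is `C[C:1](C)=[N+:3]=[N-:7]`, which bears C1, N3 and N7, and partner B is `[CH:6]#[C:9]CC1OCCO1`, which bears C6 and C9.

The structures can be read as drawn. C1 carries its two methyl groups and is doubly bonded to N3, which is doubly bonded to N7. N3 bears the formal positive charge and N7 the formal negative charge. C6 and C9 are joined by a triple bond. C6 bears a hydrogen, while C9 bears a methylene group that leads to a five-membered ring with two oxygen atoms. The drawing pairs C1 with C9 and N7 with C6. Two bonds form, C1-C9 and N7-C6, and a new five-membered ring closes through C1, N3, N7, C6 and C9. C1-N3 drops to a single bond, and the product shows a double bond between C6 and C9 and another between N3 and N7.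

The forecaster judged that the side chain on C9 would exert little electronic influence on the reacting carbons. It reasoned that the nucleophilic character of C1 should help the reaction, but it argued that the methyl groups would get in the way of the approach to C9. The forecaster assumed that the lack of any electron-withdrawing group on partner B would keep the step moderately slow. C1-C9 joins a carbon with two methyl groups to a carbon with a branched side chain, so the forecaster expected it to be the longer and less developed of the two new bonds at the transition state. The forecaster expected N7-C6 to be shorter and more advanced at the open end carbon C6. The forecaster concluded that long forming bonds and a strongly exothermic ring closure would make the transition state early.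

Along the computed path, the path runs in one stage. The optimised saddle point has C1-C9 measuring 2.31 Å at the transition state. The forecast of 2.35 Å for C1-C9 came out 0.04 Å too long, which counts as a hit. On the nitrogen side of the new ring stands N7-C6 measuring 2.28 Å. The forecast of 2.25 Å for N7-C6 came out 0.03 Å too short, which counts as a hit. The finished ring has C1-C9 measuring 1.51 Å at the product end of the path and N7-C6 measuring 1.43 Å.

How high does the energy climb on the way to that saddle point? Unless something else is named, barriers are counted from the separated molecules and given in electronic energy, in the gas phase, at ωB97M-V/def2-TZVP//B3LYP-D3(BJ)/def2-SVP. In the calculation, with the saddle point and the minima on both sides kept as optimised at B3LYP-D3(BJ)/def2-SVP, the barrier in electronic energy above the separated molecules in the gas phase comes to 10.8 kcal/mol at B3LYP-D3(BJ)/def2-SVP, 9.8 kcal/mol at B3LYP-D3(BJ)/6-31G(d), 15.5 kcal/mol at M06-2X/def2-TZVP, 13.7 kcal/mol at ωB97X-D/def2-SVP and 13.5 kcal/mol at ωB97M-V/def2-TZVP. The blind forecast of 17.0 kcal/mol for the barrier in electronic energy above the separated molecules at ωB97M-V/def2-TZVP//B3LYP-D3(BJ)/def2-SVP in the gas phase came out 3.5 kcal/mol too high.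

The surrounding medium is the next question. Going from the gas phase to the SMD (solvation model based on density) continuum model of acetonitrile at B3LYP-D3(BJ)/def2-SVP, in electronic energy, moves the barrier, counted from the separated molecules, by 0.7 kcal/mol: the two values count as about the same. Going from the gas phase to the SMD (solvation model based on density) continuum model of toluene at B3LYP-D3(BJ)/def2-SVP, in electronic energy, moves the barrier, counted from the separated molecules, by 0.7 kcal/mol: the two values count as about the same. The ring closure as a whole comes with a -60.5 kcal/mol reaction energy in electronic energy between the separate, relaxed molecules of the two sides at ωB97M-V/def2-TZVP//B3LYP-D3(BJ)/def2-SVP in the gas phase.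

Which frontier orbitals of the two partners lie closer in energy? Partner A has the HOMO of partner A at -5.4 eV at B3LYP-D3(BJ)/def2-SVP and the LUMO of partner A at -1.0 eV at B3LYP-D3(BJ)/def2-SVP. Partner B has the HOMO of partner B at -7.1 eV at B3LYP-D3(BJ)/def2-SVP and the LUMO of partner B at 1.0 eV at B3LYP-D3(BJ)/def2-SVP. The gap from the HOMO of partner B to the LUMO of partner A at B3LYP-D3(BJ)/def2-SVP, 6.0 eV, is smaller than the gap from the HOMO of partner A to the LUMO of partner B at B3LYP-D3(BJ)/def2-SVP, 6.4 eV.

For the rest of the answer, by bond order is meant the Wiberg bond order in the IAO basis, by charge the IAO charge, at B3LYP-D3(BJ)/def2-SVP. Between the two molecules at the saddle point, partner A has given up 0.11 e of charge at the transition state, and partner B has taken up 0.11 e of charge at the transition state.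

How far have the bonds come at that point? The bond order of C1-C9 at the transition state, 0.27, and that of N7-C6, 0.26, are about the same. The bonds already present in the two molecules show a C1-N3 bond order of 1.29 at the transition state, a C9-C6 bond order of 2.57 and an N3-N7 bond order of 2.27. As for progress, C1-C9 stands at 27% of its change in bond order, and N7-C6 stands at 23% of its change in bond order. The two forming bonds have made 25% of their change in bond order on average. The blind forecast that the transition state would be early holds: this is an early transition state.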